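I start where the forecaster started. It saw the structures, the bonds that change, the level and the medium. It saw no number of the calculation. I write the step down before I reason about it: `CC(C)/[CH:2]=[S+:6]/[O-:3].CCOC(=O)[C:7]#[CH:9]>>CCOC(=O)[C:7]1=[CH:9][C@@H:2](C(C)C)[S:6][O:3]1`.

As drawn, from left to right, this step is a 1,3-dipolar cycloaddition of a sulfine (a thiocarbonyl oxide) to an alkyne.

Partner A is `CC(C)/[CH:2]=[S+:6]/[O-:3]`, which bears C2, O3 and S6, and partner B is `[CH:9]#[C:7]C(=O)OCC`, which bears C7 and C9.

I read the drawing atom by atom. C2 carries the isopropyl group and one hydrogen. C2 is double-bonded to S6, which carries a formal positive charge. O3 sits on S6 and carries a formal negative charge. C7 bears the ester group. C9 is the terminal alkyne carbon and keeps its hydrogen. C2-C9 forms and O3-C7 forms. C2-S6 drops to a single bond, and C9-C7 drops to a double bond. The product is a five-membered ring, with C7, C9, C2, S6 and O3 in sequence around it.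

Now the forecaster's reasoning, in brief. The forecaster reasoned that the ester group on C7 would polarize the alkyne and that C9 would be the electrophilic end. The forecaster expected C2 with its electron-releasing isopropyl group to be the more nucleophilic end of the dipole. O3 should be a hard and rather poor nucleophile toward a carbon. The forecaster concluded that C2-C9 should be clearly shorter than O3-C7 at the transition state, and that O3-C7 should still be long. The forecaster guessed a value for each of these two lengths. The forecaster judged the sulfine a fairly reactive dipole and the alkyne a good partner for it. The forecaster argued that the alkyne would have to bend two linear termini and that the oxygen end would add little stabilization. From that the forecaster guessed one figure for the barrier. The forecaster pictured one bond well formed and the other incipient. The forecaster concluded that the transition state would be central.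

I open the calculation now, one question at a time. The saddle point comes with a single imaginary frequency of 404i cm-1. The path has a single stage.

I take the carbon-carbon bond next. The optimised structure has C2-C9 at 2.06 Å at the transition state. The forecast of 2.15 Å for C2-C9 is 0.09 Å longer than the calculated value and counts as a hit.

The carbon-oxygen bond comes next, with O3-C7 at 2.38 Å. The forecast of 2.45 Å for O3-C7 is 0.07 Å longer than the calculated value and counts as a hit.

I want the closed ring for scale. There I find C2-C9 at 1.51 Å at the product end of the path and O3-C7 at 1.36 Å.

Now the energy. Energies are given in electronic energy at ωB97M-V/def2-TZVP//B3LYP-D3(BJ)/def2-SVP in the gas phase, unless something else is named, and a barrier is counted from the complex of the two partners.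

What does distorting the partners cost? The 13.1 kcal/mol of electronic energy to distort partner A, the 8.7 kcal/mol of electronic energy to distort partner B and the electronic interaction energy of -14.4 kcal/mol between them add up to the barrier of 7.4 kcal/mol in electronic energy above the separated molecules at B3LYP-D3(BJ)/def2-SVP in the gas phase.

Now the frontier orbitals of the two partners. The gap from the HOMO of partner B to the LUMO of partner A at B3LYP-D3(BJ)/def2-SVP, 5.9 eV, is larger than the gap from the HOMO of partner A to the LUMO of partner B at B3LYP-D3(BJ)/def2-SVP, 5.3 eV.

I commit to the main figure here. The calculation arrives at a barrier in electronic energy above the complex of the two partners at ωB97M-V/def2-TZVP//B3LYP-D3(BJ)/def2-SVP in the gas phase that comes to 23.4 kcal/mol. The blind forecast of 18.0 kcal/mol for the barrier in electronic energy above the complex of the two partners at ωB97M-V/def2-TZVP//B3LYP-D3(BJ)/def2-SVP in the gas phase lies 5.4 kcal/mol under the calculated value.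

The whole step comes to a reaction energy of -52.5 kcal/mol in electronic energy between the minima at the two ends of the path at ωB97M-V/def2-TZVP//B3LYP-D3(BJ)/def2-SVP in the gas phase.

I turn to the bonding. The bond orders are of Wiberg's kind, in the IAO basis and the charges are IAO charges, at B3LYP-D3(BJ)/def2-SVP.

The saddle point holds C2-C9 with a bond order of 0.43 at the transition state and O3-C7 with a bond order of 0.21. The remaining three bonds stand at C2-S6 with a bond order of 1.29, C9-C7 with a bond order of 2.44 and S6-O3 with a bond order of 1.20.

Charge crosses between the partners as well. Partner A has given up 0.03 e of charge at the transition state, and partner B has taken up 0.03 e of charge at the transition state.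

How far have the new bonds come? C2-C9 has covered 42% of the way to its product bond order at the transition state, and O3-C7 has covered 19% of the way to its product bond order. The two forming bonds have made 31% of their change in bond order on average.

The motion over the saddle point is my last check. Of the stretching of the two forming bonds in the imaginary mode, C2-C9 makes up 79%. Along the path O3-C7 lags behind C2-C9.

On the position along the path, the blind forecast that the transition state would be central does not hold: this is an early transition state.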